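Start by reading the groups on the reacting atoms off the drawing: `COC(=O)[N-:9]/[N+:2](C)=[N:5]/C.N#CC[CH:1]=[CH2:4]>>COC(=O)[N:9]1[N:2](C)[N:5](C)[CH2:4][C@H:1]1CC#N`. As drawn, from left to right, this step is a 1,3-dipolar cycloaddition of an azimine to an alkene. What do you see on the azimine, `C/[N:5]=[N+:2](\C)[N-:9]C(=O)OC`? N9, at one end, carries the formal negative charge and a methoxycarbonyl group. N2, in the middle, carries the formal positive charge and a methyl group. N5, at the other end, carries a methyl group and is drawn double-bonded to N2. And the alkene, `[CH2:4]=[CH:1]CC#N`? C4 is a methylene end, while C1 carries one hydrogen and a cyanomethyl group, whose cyano group stands one carbon away from C1. Which ends join? The labels tell you: N5-C4 forms at the methylene end, and N9-C1 forms at the carbon with the cyanomethyl group. N5-N2 drops to a single bond, and C4-C1 drops to a single bond. The product, `COC(=O)[N:9]1[C@H:1](CC#N)[CH2:4][N:5](C)[N:2]1C`, is a five-membered ring of three adjacent nitrogens and two carbons, with neither formal charge left, and C1 is a stereocentre as drawn. The level is B3LYP-D3(BJ)/def2-SVP throughout, and the kind of energy is electronic; the structures are the gas-phase ones throughout, and a solvent model is laid on them in single-point calculations; as its zero a barrier has the separated molecules. For this step a barrier of 9.0 kcal/mol in a conductor-like polarizable continuum model of acetonitrile stands beside one of 8.1 kcal/mol in the SMD (solvation model based on density) continuum model of acetonitrile; the shift with the change of model is -0.9 kcal/mol. Across the 224 steps counted in this class, the barrier shifts by a median of -0.7 kcal/mol, in eight of ten steps by -1.2 kcal/mol to -0.3 kcal/mol; this step belongs to those counted and lies within that span. When a further step of the class is taken up, take 0.7 kcal/mol off its barrier in the conductor-like model of acetonitrile to estimate the one in the SMD model of acetonitrile, plus or minus 0.5 kcal/mol, the span's greatest distance from the median; the margin takes up the spread of the shift: how near a continuum model comes to a real solvent is another matter; at 0.5 kcal/mol the margin is over half of the median's 0.7 kcal/mol: the rule says which way the barrier shifts rather than how far. Taking this step as the case, 9.0 kcal/mol less 0.7 kcal/mol is 8.3 kcal/mol; computed in the SMD model of acetonitrile, the barrier is 8.1 kcal/mol, and that leaves 0.2 kcal/mol, inside the margin; without the 0.7 kcal/mol of the rule the gap is 0.9 kcal/mol. On the same geometries the more reliable ωB97M-V/def2-TZVP puts this step's gas-phase barrier 8.3 kcal/mol higher than B3LYP-D3(BJ)/def2-SVP does.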